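Which bonds have to be made and broken, and between which labelled atoms, in `C/C(Br)=[C:5]1/[CH2:8][C:1](=O)[O:9]1>>CC(Br)=[C:5]=[O:9].O=[C:1]=[CH2:8]`?

The step drawn here, read from left to right, is a [2+2] cycloreversion of a 4-alkylidene beta-lactone to two ketenes.

C8-C5 and C1-O9 break, and no bond forms between atoms that start apart. C8-C1 rises to a double bond, and O9-C5 rises to a double bond. The reactant `C/C(Br)=[C:5]1/[CH2:8][C:1](=O)[O:9]1` is a four-membered lactone whose ring runs through O9, C1, C8 and C5. C1 is the carbonyl carbon of the ring ester, and C8 is a methylene carbon bearing two hydrogens. C5 is bonded to the ring oxygen O9 and carries a double bond to an exocyclic carbon that bears a bromine atom and a methyl group. The product `CC(Br)=[C:5]=[O:9]` is the ketene built on C5 and O9, with the bromine atom and the methyl group on its terminal carbon. The product `[CH2:8]=[C:1]=O` is the unsubstituted ketene, with C8 as its methylene end and C1 as its central carbon.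

Nothing was optimised in a solvent model: the gas-phase geometries are kept, and the energy in such a model is computed on them as they are; as its zero a barrier has the reactant at its lowest located minimum; the level is B3LYP-D3(BJ)/def2-SVP throughout, and the kind of energy is electronic. In the gas phase this step's barrier is 47.2 kcal/mol; in a conductor-like polarizable continuum model of acetonitrile it is 41.6 kcal/mol, a shift of -5.6 kcal/mol with the change of medium. Across the 55 steps counted in this class, this change of medium moves the barrier by -4.7 kcal/mol in the median; -7.1 kcal/mol to -2.9 kcal/mol covers eight of ten steps; this step is one of the counted; it lies within that span. With a further step of the class in view, to get the barrier in the conductor-like model of acetonitrile, take 4.7 kcal/mol off the one in the gas phase; the margin on that is 2.4 kcal/mol, the farthest that the span runs from its median; such a margin leaves the continuum model's own error aside; at 2.4 kcal/mol the margin is over half of the median's 4.7 kcal/mol: the rule says which way the barrier shifts rather than how far. Worked through for this step, 47.2 kcal/mol less 4.7 kcal/mol equals 42.5 kcal/mol; the barrier computed in the conductor-like model of acetonitrile is 41.6 kcal/mol; the gap, 0.9 kcal/mol, lies inside the margin; without the 4.7 kcal/mol of the rule the gap is 5.6 kcal/mol.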